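What happens between these three partners, and how far has each bond changed at the saddle point?

Begin with the drawn structures: `O=C([C@H]1CC[C@@]2(CC[C@H](C[C@@]21[OH:4])[C@@](C)(CO)O)C)C.c1(N(C)C)cc[n+:9](cc1)[C:3](=O)C.[O-:8][C:2](=O)C(C)C>>OC[C@@](C)(O)[C@H]1C[C@@]2([O:4][C:3](C)=O)[C@@](C)(CC1)CC[C@@H]2C(C)=O.CC([C:2](=O)[OH:8])C.c1c(N(C)C)cc[n:9]c1`. On the left, the substrate carries its tertiary hydroxyl group, O4-H4, on a ring carbon with no hydrogen of its own. The acetyl dimethylaminopyridinium holds the acetyl carbon C3 on the ring nitrogen N9, which bears the formal positive charge. The isobutyrate bears the formal negative charge on O8. On the right, O4 is bonded to C3 in an ester, N9 belongs to a neutral pyridine, and O8 bears the former H4 in a neutral acid. So O4-C3 and H4-O8 form, while C3-N9 and O4-H4 break. What happens here is an acyl transfer from an acyl pyridinium ion to an alcohol, with a carboxylate taking the proton.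

The forecaster had the drawings, the changing bonds, the method and the questions, and no number. The forecaster judged the tertiary centre at O4 to be the main penalty. Approach to C3 should be hindered, and the isobutyrate would have to stay aligned with H4. The forecaster reasoned that the dimethylamino group made the acylpyridinium less electrophilic. The forecaster thought the ion pair strongly stabilised, so the barrier should not vanish. Strong assistance from the base should offset part of the hindrance. O4-C3 should be substantially formed at the transition state, and hindrance should keep it from shortening further. The forecaster thought the carboxylate a strong base, so proton transfer should be under way during the attack. O4-H4 should be noticeably stretched, and the proton should stop short of complete transfer.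

OrbMol v2 (a neural network potential) gave both geometries and energies. The potential was built to copy ωB97M-V/def2-TZVPD. A small network trained on similar steps at the potential's target DFT level corrected the electronic energies. For the energies, gas-phase electronic energy is meant, measured from the path's first minimum; in that minimum the molecules lie together as one complex.

On the energy side, this step has a barrier that comes to 11.7 kcal/mol, and the blind guess of 13.0 kcal/mol for the barrier lies 1.3 kcal/mol over the calculated value. The energy balance of the step is a reaction energy that comes to -3.9 kcal/mol from the first minimum to the last, the products lying together as one complex. Only one starting arrangement and conformer of the partners was followed.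

Now to the geometry, bond by bond. Take C3-N9, the link to the departing pyridine: the computation gives C3-N9 of length 1.45 Å in the path's first minimum and C3-N9 measuring 1.52 Å at the transition state. GFN2-xTB yielded the bond orders, of Wiberg's kind. In those terms the optimised structure shows C3-N9 with a bond order of 0.84 in the transition structure.

Next look at O8, the oxygen that receives the proton. Its bond to H4 appears as H4-O8 measuring 1.07 Å in the transition structure against H4-O8 measuring 0.98 Å at the path's end. Around O8 stand H4-O8 with a bond order of 0.63 at the transition state and C2-O8 with a bond order of 1.23.

Now the new ester bond, with O4-C3 with a bond order of 0.33. Computed geometry gives O4-C3 of length 1.39 Å at the product end of the path and O4-C3 measuring 2.01 Å at the saddle. The forecast of 1.75 Å for O4-C3 is 0.26 Å shorter than the calculated value.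

There remains the hydroxyl bond that gives up its proton, with O4-H4 with a bond order of 0.20. Its geometry shows an O4-H4 distance of 1.01 Å at the start of the path and O4-H4 measuring 1.42 Å at the saddle point, and the forecast of 1.15 Å for O4-H4 is 0.27 Å shorter than the calculated value. Zero-point energy is missing from the electronic energies, and a hydrogen moves in this step. At the end of this path the pyridine has left the carbon; a shallow tetrahedral adduct on the way is not ruled out at the reference level.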